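The forecaster could see the drawn structures, the list of bonds that change, and what was being asked. It could see no energy, no geometry and no bond order from any calculation.

The drawings show this. One reactant is `[H]/N=[CH:6]\[C:9](=C)C`, in which the imine carbon C6 is bonded to C9, the carbon that bears a methyl group and a terminal methylene group. The other reactant is `N[NH:2]O`, whose central nitrogen N2 bears an amino group, a hydroxyl group and the hydrogen H2. On the product side stand `C=[CH:9]C` and `[H]/N=[CH:6]\[N:2](N)O`. Between the two sets of drawings C9-C6 breaks and N2-H2 breaks. In exchange C6-N2 forms and C9-H2 forms. The labelled reaction is `[H]/N=[CH:6]\[C:9](=C)C.N[NH:2]O>>C=[CH:9]C.[H]/N=[CH:6]\[N:2](N)O`. The four reacting atoms make a ring of four atoms at the saddle point.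

From that, the forecaster reasoned that swapping partners inside such a small ring should cost a great deal of energy. It thought that cutting a carbon-carbon bond between two unsaturated carbons would find no orbital help to smooth the exchange. The forecaster pictured some relief from the lone pair on N2 reaching for C6, and it expected C9 to behave like a carbanion that collects H2. The forecaster judged that a vinyl anion would be a poor leaving group, and that the hydroxyl group on N2 should weaken the nitrogen as a nucleophile. In the forecaster's view the neighbouring lone pairs would make up for part of that weakening. Weighing these points, the forecaster expected the barrier to sit toward the bottom of the range it assumed for exchanges of this kind.

On the look of the transition state, the forecaster expected the two sides to differ only mildly in energy, and it argued that the saddle point should then be central. It pictured H2 caught between N2 and C9. The forecaster expected N2-H2 to be stretched beyond a normal length for such a bond, and it expected C9-H2 to be longer than a finished carbon-hydrogen bond.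

The RGD1 data set gives the saddle point and the energies: electronic energies at B3LYP-D3/TZVP in the gas phase, each side as the set optimised it, each molecule on its own. Ours, on the set's geometries, are the bond orders (Wiberg, IAO basis) and the IAO charges, at B3LYP-D3(BJ)/def2-SVP. The set assigned the saddle point to this reaction with a trained classifier, and it reports no path followed from it at a DFT level.

The hydrogen is the natural place to begin looking at the saddle point. On the side of the nitrogen that gives it up, the optimised structure has an N2-H2 distance of 1.22 Å at the transition state. For this breaking bond, the forecast of 1.25 Å for N2-H2 is 0.03 Å longer than the calculated value and counts as a hit. On the side of the carbon that receives it, the geometry shows a C9-H2 distance of 1.47 Å. The forecast of 1.45 Å for C9-H2 is 0.02 Å shorter than the calculated value and counts as a hit.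

The two bonds between heavy atoms complete the ring, with a C6-N2 distance of 1.65 Å and a C9-C6 distance of 2.07 Å.

Lengths alone do not say what share of its change each bond has made, and for that the bond orders are the tool. For the bonds at the hydrogen: N2-H2 has made 46% of its change in bond order, and C9-H2 has made 33% of its change in bond order. For the bonds at C6: C6-N2 has made 62% of its change in bond order, and C9-C6 has made 62% of its change in bond order. Comparing the two forming bonds, C6-N2 is further along than C9-H2 at the transition state. Over the whole ring, on average the four forming and breaking bonds stand at 51% of their change in bond order at the transition state. As to where that places the saddle point between the two sides, the blind forecast that the transition state would be central holds: this is a central transition state.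

That leaves the energies. The two sides are separated by a reaction energy that comes to -0.5 kcal/mol. Read from the product side, the calculation has a 75.3 kcal/mol reverse barrier above the separate products. In the forward direction the climb comes out as a barrier above the separate reactants that comes to 74.8 kcal/mol. On that height, the blind forecast of 78.0 kcal/mol for the barrier lies 3.2 kcal/mol over the calculated value. A second calculation, at the more reliable ωB97M-V/def2-TZVP//B3LYP-D3(BJ)/def2-SVP and with each molecule at its lowest located minimum, gives this step a forward barrier of 82.4 kcal/mol.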